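What stands on the reacting atoms? In the five-membered ring `[cH:7]1[cH:4][cH:5]o[cH:2]1`, C2 and C5 are the two carbons next to the ring oxygen, and C7 and C4 lie between them. In `[CH2:3]=[C:1](C)C(C)=O`, C1 carries a methyl group and an acetyl group, while C3 is an unsubstituted methylene end.

Which bonds must change to reach `CC(=O)[C@:1]1(C)[CH2:3][C@H:5]2[CH:4]=[CH:7][C@@H:2]1O2`? C5-C3 forms and C2-C1 forms. C3-C1, C2-C7 and C4-C5 drop to single bonds, and C4-C7 rises to a double bond. The oxygen ends up as a bridge between C2 and C5. The reacting atoms form a ring of six atoms at the saddle point, and the path is exo with the enone s-cis.

How high should the climb be? The forecaster reasoned that the ring would give up its special stabilisation when C2 and C5 bond. It thought that a lone ketone would help the alkene only weakly, and that the methyl group on C1 would push the barrier upward. The forecaster expected a mildly negative reaction energy, because the losses on both partners should nearly offset the gain from two new single bonds.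

A convention comes next: energies are given in electronic energy at ωB97M-V/def2-TZVP//B3LYP-D3(BJ)/def2-SVP in the gas phase, unless something else is named, and a barrier is counted from the separated molecules. The calculation finds a barrier in electronic energy above the separated molecules at ωB97M-V/def2-TZVP//B3LYP-D3(BJ)/def2-SVP in the gas phase that comes to 22.1 kcal/mol. On the height, the blind forecast of 22.0 kcal/mol for the barrier in electronic energy above the separated molecules at ωB97M-V/def2-TZVP//B3LYP-D3(BJ)/def2-SVP in the gas phase lies 0.1 kcal/mol under the calculated value and counts as a hit. The blind forecast of -11.0 kcal/mol for the reaction energy in electronic energy between the separate, relaxed molecules of the two sides at ωB97M-V/def2-TZVP//B3LYP-D3(BJ)/def2-SVP in the gas phase lies 0.8 kcal/mol under the calculated value and counts as a hit.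

What does the kind of energy do to this number? As a start, going from electronic energy to electronic energy with zero-point energy at B3LYP-D3(BJ)/def2-SVP in the gas phase raises the barrier, counted from the separated molecules, by 1.4 kcal/mol. Next, going from electronic energy to enthalpy at B3LYP-D3(BJ)/def2-SVP in the gas phase moves the barrier, counted from the separated molecules, by 0.7 kcal/mol, which counts as about the same. The saddle point then has a barrier in free energy (harmonic, 1 atm) above the separated molecules at ωB97M-V/def2-TZVP//B3LYP-D3(BJ)/def2-SVP in the gas phase that comes to 36.5 kcal/mol.

What is the treatment of low modes after Grimme? Each vibration's entropy is placed between that of a harmonic oscillator and that of a free rotor, closer to the rotor the softer the vibration, while zero-point energy and enthalpy stay harmonic. Treated this way, the step shows a barrier in free energy (low modes after Grimme, 1 atm) above the separated molecules at ωB97M-V/def2-TZVP//B3LYP-D3(BJ)/def2-SVP in the gas phase that comes to 36.6 kcal/mol. With the other standard state it shows a barrier in free energy (low modes after Grimme, 1 M) above the separated molecules at ωB97M-V/def2-TZVP//B3LYP-D3(BJ)/def2-SVP in the gas phase that comes to 34.7 kcal/mol.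

What do other levels give on the same geometries? Side by side, with the saddle point and the minima on both sides kept as optimised at B3LYP-D3(BJ)/def2-SVP, the barrier in electronic energy above the separated molecules in the gas phase comes to 17.5 kcal/mol at B3LYP-D3(BJ)/def2-SVP, 21.3 kcal/mol at B3LYP-D3(BJ)/def2-TZVP, 18.2 kcal/mol at M06-2X/6-31G(d), 16.7 kcal/mol at PBE0-D3(BJ)/def2-TZVP and 22.1 kcal/mol at ωB97M-V/def2-TZVP. Against the geometry's own level, going from B3LYP-D3(BJ)/def2-SVP to B3LYP-D3(BJ)/def2-TZVP//B3LYP-D3(BJ)/def2-SVP, in electronic energy in the gas phase, raises the barrier, counted from the separated molecules, by 3.8 kcal/mol.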